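`Cn1cc(Cc2[nH]c3ccccc3c2[CH:1]=[O:4])c2ccccc21.[IrH+:6]<-1<-2<-3<-4<-5(<-[c]6(C)[c]1(C)[c-]2(C)[c]3([c]46C)C)[O:2]CC[NH:5]5C`

I start at the metal. Ir6 carries H6, O2 and N5, and a carbon ring sits on it. A carbon chain joins O2 to N5, and N5 also holds H5 and a methyl group. In the partner, C1 carries O4 and sits on an indole, and a methylene links that indole to a second one.

`Cn1cc(Cc2[nH]c3ccccc3c2[CH:1]=[O:4])c2ccccc21.[IrH+:6]<-1<-2<-3<-4<-5(<-[c]6(C)[c]1(C)[c-]2(C)[c]3([c]46C)C)[O:2]CC[NH:5]5C>>Cn1cc(Cc2[nH]c3ccccc3c2[CH2:1][OH:4])c2ccccc21.[Ir+:6]1<-2<-3<-4<-5(<-[c-]6([c]2([c]5(C)[c]3([c]46C)C)C)C)[O:2]CC[N:5]1C`

At the start Ir6 holds pentamethylcyclopentadienyl and an amino alkoxide. What happens here is the reduction of a carbonyl group by an iridium hydride and the amine bound beside it. As drawn, C1-H6 and O4-H5 form, and Ir6-H6 and N5-H5 break. The source of both energies and geometries is OrbMol v2 (a neural network potential). The whole is neutral, as the charges drawn on the metal and on its ring cancel. This is one step of the cycle, from a complex treated as already formed. At the start and at the end the two drawn molecules lie together as a single complex.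

The forecaster had the structures, the type of step, the method and a remark on the start, and no number. The forecaster took the metal for electron-rich, with its strongly donating ring and anionic alkoxide, and judged the hydride on Ir6 fairly nucleophilic, while coordination to the metal made H5 on N5 acidic. It therefore pictured one concerted outer-sphere transfer through a cyclic arrangement, with no prior attachment of the carbonyl to iridium, starting from a pre-complex in which O4 accepted a hydrogen bond from H5. The hydride was to lead and the proton to lag, leaving H5 nearer N5 at the transition state, asynchronous yet still a single step. It rated the aldehyde a poor acceptor, as the indole nitrogen pushed electron density through the ring into C1, which dulled C1 and made O4 more basic. The substituted methylene and the bulky metal ring added some steric strain at C1, and lost conjugation cost energy, which pointed to a saddle point somewhat later and higher than for a simple aldehyde. The alkoxide, donating into the developing unsaturated amido metal centre, was thought to keep the barrier moderate. At the transition state it pictured Ir6-H6 only stretched and C1-H6 still long.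

Now the calculation. Where does the hydride go? Before the step Ir6-H6 is 1.60 Å, at the transition state 1.96 Å. The guess for Ir6-H6 in the transition structure, 1.75 Å, lay 0.21 Å too short. C1-H6 is 1.21 Å at the transition state and 1.09 Å after the step. For C1-H6 in the transition state the guess came to 1.58 Å, 0.37 Å too long. And the proton? Before the step N5-H5 is 1.02 Å, at the saddle point 1.14 Å. O4-H5 is 0.98 Å after the step. The saddle-point length of O4-H5 is left out, as the method fixes it less well. At the transition state the hydride lies nearer to carbon than to the metal but still bridges both, and the proton is on the move. What happens to the carbonyl? O4-C1 passes from 1.23 Å before the step to 1.34 Å at the saddle and to 1.43 Å after the step. I check the geometry of the transfer. At the transition state the angle Ir6-H6-C1 comes to 154°, and the angle N5-H5-O4 is 171° at the transition state. What do the metal's own ligands do? At the saddle point Ir6-N5 stands at 2.11 Å; it is 2.16 Å before the step and 1.96 Å after the step. Ir6-O2 runs from 2.06 Å before the step to 2.00 Å in the transition state and to 1.97 Å after the step.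

OrbMol v2 aims to copy ωB97M-V/def2-TZVPD; a small network taught at that level on similar steps corrected the electronic energies. I turn to the energies. Values are gas-phase electronic energy, measured from the starting form. I read a climb of 18.2 kcal/mol to the saddle point. One conformer and arrangement of the partners was followed, and a lower one may exist. End minus start comes to 0.9 kcal/mol, and the two count as level. For the barrier the forecast stood at 12.0 kcal/mol, 6.2 kcal/mol too low. Electronic energies hold no zero-point energy, while a hydrogen moves in this step.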